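`C=C/[CH:1]=[N+:4](/C)[O-:2].CCS(=O)(=O)[C:9]#[N:3]>>C=C[C@H:1]1[N:4](C)[O:2][C:9](S(=O)(=O)CC)=[N:3]1`

`C/[CH:1]=[N+:4](/C)[O-:2].CCS(=O)(=O)[C:9]#[N:3]>>CCS(=O)(=O)[C:9]1=[N:3][C@H:1](C)[N:4](C)[O:2]1`

The pair shown is made of two reactions of a single class: from left to right as drawn, a 1,3-dipolar cycloaddition of a nitrone to a cyano group each time.

One group separates the two structures: the group on C1 is a vinyl group in the vinyl member and a methyl group in the methyl member. On the left-hand side of each reaction stand two molecules. One is the nitrone, with a double bond C1-N4, a positive formal charge on N4 and a negative one on O2, which is bonded to N4. The other is the same in both members: a cyano group, C9 triple-bonded to N3, with an ethylsulfonyl group on C9. On the right-hand side of each stands one molecule, a five-membered ring of C1, N4, O2, C9 and N3, with no formal charges. It has two bonds that the left-hand side lacks: C1-N3 and O2-C9. C1-N4 drops to a single bond, and N3-C9, triple on the left, is a double bond on the right. The changed group stands directly on C1, an atom whose bonds change: on the left on a carbon of the nitrone's double bond, on the right on a ring carbon joined to N3 and N4. In the vinyl member, the group's own double bond starts at the carbon attached to C1.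

Lower means more negative or less positive, and a lower member is named only where the two differ by more than 1.0 kcal/mol; one definition serves both members: right-hand side less left-hand side, taken between the separate, relaxed molecules of the two sides; the four reaction energies are electronic energies, computed at B3LYP-D3(BJ)/def2-SVP; the four numbers rest on the structures optimised in the gas phase.

The reaction energies in the gas phase are -26.6 kcal/mol (the vinyl member) and -33.3 kcal/mol (the methyl member); the difference comes to 6.7 kcal/mol, and the lower value belongs to the methyl member.

Taken in a conductor-like polarizable continuum model of acetonitrile, the reaction energy is -21.7 kcal/mol in the vinyl member's case and -28.4 kcal/mol in the methyl member's; the difference comes to 6.7 kcal/mol, and the lower value belongs to the methyl member.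

The methyl member's reaction energy less the vinyl member's equals the energy of an exchange on paper, in which the methyl member's reaction runs forwards and the vinyl member's backwards.

As the medium changes, the vinyl member's reaction energy shifts by +4.9 kcal/mol, the methyl member's by +4.9 kcal/mol; the difference is -6.7 kcal/mol both times: unchanged to the tenth.

For this class the count runs over 48 pairs, which draw on 43 reactions: a pair's difference changes by a median of 0.7 kcal/mol, against 5.1 kcal/mol for a reaction energy alone, both as sizes; in eight pairs out of ten the change is 2.6 kcal/mol or less; of 27 pairs with a lower member in the gas phase, that member is still the lower in the conductor-like model of acetonitrile in 25, the other one in 2, and the call is too close in none; this pair is part of that count.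

If a further pair from the class is to be judged, carry the difference in the gas phase over unchanged; eight times out of ten the difference in the conductor-like model of acetonitrile lies within 2.6 kcal/mol of that; the ranking is kept in 25 of 27 ranked pairs; for a single reaction energy the median shift is 5.1 kcal/mol, two times the difference's 0.7 kcal/mol or more; agreement between the two settings is counted; the accuracy of the continuum model is a separate matter.

The rule holds exactly here: the difference is the same to the tenth at both settings; the ranking is the same both times: the methyl member lies lower in the gas phase and in the conductor-like model of acetonitrile.

How often such an estimate holds was counted on some computed cases of the class; for further cases it may hold less often.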